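Student: Can you walk me through this step, `C1N(C)Cc2c(nc(s2)C(=O)N(c2c(CNC(=O)c3ccc(s3)Cl)cnc[c:9]2)C[CH:6]=[CH2:8])C1>>s1c(ccc1C(NCc1cnc[c:9]2[C@@H:6]([CH2:8])CN(C(c3nc4c(s3)CN(C)CC4)=O)c12)=O)Cl`?

Tutor: Gladly. One bond has to form, C6-C9, and C8-C6 falls to a single bond. The drawn reactant carries its unpaired electron on C9, a carbon of the pyridine ring. The neighbouring ring carbon bears an amide nitrogen, and that nitrogen carries the allyl group, with C6 as its inner alkene carbon and C8 as its terminal carbon. The amide carbonyl is joined to the fused thiazole ring system. The ring carbon on the far side of the nitrogen-bearing carbon holds a side chain with a second amide and a chlorothiophene. The product has a new five-membered ring fused to the pyridine ring, and its unpaired electron is drawn on C8.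

The step is a closure of a five-membered ring by an aryl radical onto an allyl group.

How far apart are C6 and C9 in the transition state, and what does the C8-C6 distance look like there? The reactant has C8-C6 measuring 1.32 Å at the start of the path. The transition state shows a C6-C9 length of 2.31 Å at the saddle point, beside C8-C6 at 1.34 Å at the saddle. The optimised product has C6-C9 of length 1.51 Å at the path's product end, with C8-C6 measuring 1.48 Å at the product end of the path.

How large is the barrier, and where does the step finish? For the energies, the zero is the minimum on the reactant side, with gas-phase electronic energy. A neural network potential named OrbMol v2 yielded both energies and geometries. This step has a barrier that comes to 2.4 kcal/mol. Over the whole step, the calculation gives a reaction energy that comes to -36.0 kcal/mol between the path's two minima. The path started from one starting conformer. The potential mimics ωB97M-V/def2-TZVPD.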